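Which bonds have to change in `Cl[C:9][CH2:8]C1CCC1>>Cl/[CH:9]=[CH:8]\C1CCC1`, and what margin should I keep on a further step of this kind?

H8-C9 has to form, and H8-C8 has to break. The step drawn here, read from left to right, is a 1,2-shift of hydrogen in a singlet carbene. On the left stands `Cl[C:9][CH2:8]C1CCC1`, a chlorocarbene. Its carbene carbon, C9, carries chlorine and is bonded to C8, and it bears no hydrogen. C8 is a methylene carbon: it carries two hydrogens, H8 among them, and a cyclobutyl group. That group is a saturated ring of four carbons. On the right stands `Cl/[CH:9]=[CH:8]\C1CCC1`, an alkenyl chloride. H8 has passed from C8 to C9. C9 now carries chlorine and the former H8, and C8 carries its one remaining hydrogen and the ring. C8-C9 rises to a double bond. Across that double bond, the chlorine and the ring are drawn cis.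

The energies are electronic, in the gas phase; by reaction energy is meant the difference between the reactant and the product, each at its lowest located minimum; both levels are run on one set of geometries, from B3LYP-D3(BJ)/def2-SVP. This step's reaction energy is -61.8 kcal/mol at B3LYP-D3(BJ)/def2-SVP and -59.1 kcal/mol at ωB97M-V/def2-TZVP; the shift is +2.7 kcal/mol. Over 117 counted steps of this class, the shift has a median of +3.7 kcal/mol, eight of ten from +2.6 kcal/mol to +5.4 kcal/mol; this step, one of those counted, lies inside that span. Given a further step of the class, add 3.7 kcal/mol to the value at B3LYP-D3(BJ)/def2-SVP, and the result estimates that step's reaction energy at ωB97M-V/def2-TZVP; 1.7 kcal/mol is the margin, that span's farthest reach from its median; what the margin covers is the shift's spread among the counted steps, not the error of either level. Worked on this step, -61.8 kcal/mol plus 3.7 kcal/mol makes -58.1 kcal/mol, where ωB97M-V/def2-TZVP gives -59.1 kcal/mol; the difference, 1.0 kcal/mol, is inside the margin.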